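Two bonds have to be made in `C/[N+:8]([CH2-:7])=[CH:1]\C#N.C[C:9]#[C:5]C(F)(F)F>>C[N:8]1[CH2:7][C:9](C)=[C:5](C(F)(F)F)[C@H:1]1C#N`, C1-C5 and C7-C9, and none is drawn as broken. As drawn, from left to right, this step is a 1,3-dipolar cycloaddition of an azomethine ylide to an alkyne. The ylide `[CH2-:7]/[N+:8](C)=[CH:1]/C#N` is a chain of three atoms, C7, N8 and C1. C7 is a methylene end with the formal negative charge; N8 carries the formal positive charge and a methyl group, and it is drawn with a double bond to C1; C1 bears one hydrogen and a cyano group. In the alkyne `C[C:9]#[C:5]C(F)(F)F`, C9 bears a methyl group and C5 a trifluoromethyl group. As drawn, C7 joins the methyl-bearing carbon C9, and C1 joins the trifluoromethyl-bearing carbon C5. The product `C[C:9]1=[C:5](C(F)(F)F)[C@@H:1](C#N)[N:8](C)[CH2:7]1` holds a new five-membered ring of N8, C7, C9, C5 and C1, with no formal charge on any atom. C5-C9 is now a double bond in that ring, and the nitrogen-carbon bond at C1 is single. C7 is a ring methylene between N8 and C9, and C1 is a drawn stereocentre, bonded to N8, C5, the cyano group and its hydrogen. Barriers from the complex of the two partners, in electronic energy, in the gas phase, on geometries optimised at B3LYP-D3(BJ)/def2-SVP. This step's barrier is 6.5 kcal/mol at B3LYP/def2-SVP and 4.1 kcal/mol at B3LYP-D3(BJ)/def2-SVP: it moves by -2.4 kcal/mol. The median move among 37 steps of its class computed alike is -2.3 kcal/mol; the middle eight tenths reach from -3.1 kcal/mol to -1.0 kcal/mol: this step lies inside that span. Take what B3LYP/def2-SVP gives for the barrier of a next step computed alike, add the class's median, and the result estimates the B3LYP-D3(BJ)/def2-SVP barrier within an allowance of 1.3 kcal/mol: in eight of ten cases or more a counted step stayed within the allowance. This step's own barriers, 6.5 kcal/mol at B3LYP/def2-SVP and 4.1 kcal/mol at B3LYP-D3(BJ)/def2-SVP, differ by 2.4 kcal/mol; the class's median added gives a sum of 4.2 kcal/mol, 0.1 kcal/mol away: within the allowance. The 37 steps counted include this step.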